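Take this reaction and read it as drawn: `O=S(=O)(c1ccccc1)[C:4]([CH:6]=[CH2:7])=[CH2:5].FC(F)[CH:2]=[O:1]>>O=S(=O)(c1ccccc1)[C:4]1=[CH:6][CH2:7][C@@H:2](C(F)F)[O:1][CH2:5]1`. What sits on the reacting atoms? In the diene, C4 carries the phenylsulfonyl group and is joined to the methylene end C5 and to C6, and C6 is joined to the methylene end C7. In the other molecule, C2 is double-bonded to O1 and carries the difluoromethyl group.

Which bonds must change? Two bonds form: C7-C2 and C5-O1. C2-O1 drops to a single bond, C7-C6 drops to a single bond, C4-C5 drops to a single bond, and C6-C4 rises to a double bond. What do you get? A six-membered ring of C4, C6, C7, C2, O1 and C5, with the phenylsulfonyl group on C4 and the difluoromethyl group on C2.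

As drawn, from left to right, this step is a hetero-Diels-Alder reaction of a diene with a heterodienophile.

Where do the geometries come from? The saddle point and the minima on both sides were optimised at B3LYP-D3(BJ)/def2-SVP. At that saddle point the reacting atoms form a ring of six atoms, and the arrangement is exo, with the difluoromethyl group as the reference group. Every other level here is a single point on those geometries.

So what is open? How high is the barrier at each level? How far does the number differ from level to level? One convention for all that comes: unless something else is named, an energy here is an electronic energy at B3LYP-D3(BJ)/def2-SVP in the gas phase and a barrier is counted from the separated molecules.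

What does a change of level do to the barrier? Take the two changes one at a time. In electronic energy in the gas phase, the change from B3LYP-D3(BJ)/def2-SVP to B3LYP/def2-SVP//B3LYP-D3(BJ)/def2-SVP raises the barrier, counted from the separated molecules, by 8.0 kcal/mol. Now the other change: in electronic energy in the gas phase, the change from B3LYP-D3(BJ)/def2-SVP to PBE0-D3(BJ)/def2-SVP//B3LYP-D3(BJ)/def2-SVP lowers the barrier, counted from the separated molecules, by 1.8 kcal/mol.

With those shifts in hand, what are the barriers themselves? One set of structures, the saddle point and the minima on both sides as optimised at B3LYP-D3(BJ)/def2-SVP, gives a barrier in electronic energy above the separated molecules in the gas phase of 9.4 kcal/mol at B3LYP-D3(BJ)/def2-SVP, 17.4 kcal/mol at B3LYP/def2-SVP and 7.6 kcal/mol at PBE0-D3(BJ)/def2-SVP.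

And the reaction energies, products against starting molecules? You begin with a reaction energy of -37.1 kcal/mol in electronic energy between the separate, relaxed molecules of the two sides at B3LYP-D3(BJ)/def2-SVP in the gas phase. In the same order of levels, next comes a reaction energy of -30.9 kcal/mol in electronic energy between the separate, relaxed molecules of the two sides at B3LYP/def2-SVP//B3LYP-D3(BJ)/def2-SVP in the gas phase. The calculation closes the series with a reaction energy of -46.0 kcal/mol in electronic energy between the separate, relaxed molecules of the two sides at PBE0-D3(BJ)/def2-SVP//B3LYP-D3(BJ)/def2-SVP in the gas phase.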